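Which groups sit on or next to the reacting atoms of `C[C:7](CC1CC1)([CH3:3])[N+:4](C)(C)[O-:8]>>C[C:7](CC1CC1)=[CH2:3].C[N:4](C)[OH:8]`?

The left side is one molecule, an amine oxide. C7 has no hydrogen: it carries N4, the methyl carbon C3, another methyl group and a cyclopropylmethyl group. H3 is one of the three hydrogens on C3. N4 carries two methyl groups besides C7 and O8, with a positive formal charge on N4 and a negative one on O8. The chain C3, C7, N4, O8 links the carbon that bears H3 to the oxygen that ends up bearing it.

As drawn, from left to right, this step is a Cope elimination.

What stands on the right side? Two molecules stand there. One is an alkene, with C3 as its methylene end and C7 as its inner alkene carbon. The other is a hydroxylamine, with N4 bonded to O8 and O8 bonded to the former H3.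

Which bonds are gone, and which are new? H3-C3 breaks, and C7-N4 breaks. H3-O8 forms. C3-C7 rises to a double bond.

What has become of the formal charges? N4 and O8 both carry none on the right side, and each of the two product molecules is neutral as drawn.

In this class one molecule becomes two; for both reaction energies the reactant side's energy is taken off the product side's: a difference between the separate, relaxed molecules of the two sides; the level is B3LYP-D3(BJ)/def2-SVP in the gas phase, for geometries and harmonic frequencies too; free energies are for ideal gases at 298.15 K, each species at 1 atm; the entropy term of a correction is minus that temperature times the change of entropy, so a loss of entropy gives it a plus sign. This step's reaction energy: 3.8 kcal/mol in electronic energy, -13.3 kcal/mol in free energy; the correction is -17.1 kcal/mol. One molecule ends as two, so vibration has turned into free motion: the entropy term alone comes to -14.5 kcal/mol; the remaining -2.6 kcal/mol of the correction comes from zero-point energy and thermal enthalpy. Over all 8,900 computed steps in which one molecule becomes two, whatever their class, none larger than 27 non-hydrogen atoms, the corrections have -15.2 kcal/mol as their median, and four in five of them lie from -17.1 kcal/mol to -13.4 kcal/mol; where no class is known, the rule by the count of molecules serves: take 15.2 kcal/mol off the electronic reaction energy and keep a margin of 1.9 kcal/mol. That margin comes from the steps counted, most of which lose a small molecule, and does not hold for every class: many steps that split a molecule take off about 18 kcal/mol. Taken by itself, this class has 86 counted steps with a median correction of -17.2 kcal/mol, and -18.5 kcal/mol to -16.3 kcal/mol holds four in five; the step told here stands inside that range. The class's rule gives a further step's reaction energy in free energy as its electronic reaction energy less 17.2 kcal/mol, and its margin is 1.3 kcal/mol, and at least four in five of the counted corrections lie that near the median; both margins are on the correction between the two kinds of energy, neither on the level's own error. On this step, by the count of molecules alone, 3.8 kcal/mol less 15.2 kcal/mol gives -11.4 kcal/mol, which lies 1.9 kcal/mol from the computed -13.3 kcal/mol: inside the count's margin of 1.9 kcal/mol. With the class's median instead, 3.8 kcal/mol less 17.2 kcal/mol makes -13.4 kcal/mol, 0.1 kcal/mol away from the computed -13.3 kcal/mol, inside the class's margin of 1.3 kcal/mol; on this step the class's rule is the closer of the two.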